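What happens to this small ring when it opens, `C[C@H:2]1[CH2:4][C:6](C(F)F)=[N:7]1>>C/[CH:2]=[N:7]\[C:6](C(F)F)=[CH2:4]`, and how high is the barrier?

Begin with what is attached where. C2 carries a methyl group and one hydrogen, and it is the stereocentre of the reactant as drawn. C4 is a methylene, with two hydrogens and no other group. C6 carries the difluoromethyl group, and N7 carries nothing beyond its two ring bonds. Walk round the ring and you meet four atoms in the order C2, C4, C6, N7, with a single double bond, the one joining C6 and N7. The difluoromethyl group therefore stands next to C4 and next to N7, and the methyl group stands next to C4 and next to N7 as well, from the other side of the ring.

Now read the right-hand side, `[CH2:4]=[C:6](/[N:7]=[CH:2]\C)C(F)F`. It is an open chain that runs C2, N7, C6, C4, with the methyl group at the C2 end and the methylene at the C4 end. Both sides hold the same atoms, and neither shows a formal charge, so this is an isomerisation. In the chain, C4 and C2 stand apart with N7 and C6 between them, so C4-C2 is the bond that breaks. The ring holds one double bond as drawn and the chain holds two. N7-C2 rises to a double bond, C4-C6 rises to a double bond, and C6-N7 drops to a single bond. The methyl group stays on C2 and the difluoromethyl group stays on C6. With its new double bond, C2 is a stereocentre no longer, and the marks in the product place the methyl group and C6 on the same side of N7-C2. All of this belongs to a single step, so the next question is the height of its saddle point.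

No structure was relaxed in a solvent: each number there rests on single points at the gas-phase geometries and is set against the gas phase; energies are electronic, at B3LYP-D3(BJ)/def2-SVP, the barrier counted from the minimum at the reactant end of the path; 0.5 kcal/mol or less counts as about the same. The calculation gives the opening of the ring a barrier of 37.7 kcal/mol in the gas phase. In acetonitrile the conductor-like model leaves the barrier unchanged to the tenth of a kcal/mol and SMD raises it by 0.8 kcal/mol: the first counts as about the same as in the gas phase. In toluene the conductor-like model leaves the barrier unchanged to the tenth of a kcal/mol and SMD raises it by 0.7 kcal/mol: the first counts as about the same as in the gas phase. Between the two solvents in the conductor-like model the barrier differs by 0.0 kcal/mol, which counts as about the same. By charge is meant the IAO charge. The labelled atoms are C2, C4, C6 and N7, the ring atoms as drawn: C4-C2 breaks, C4-C6 and N7-C2 rise to double bonds, and C6-N7 drops to a single bond. Signs aside, the labelled atoms bear 0.11 e more charge at the transition state than at the reactant end of the path. In every 100 steps computed alike whose labelled atoms bear over 0.10 e more charge, signs aside, at the transition state, acetonitrile in the conductor-like model lowers the barrier in 64, raises it in 16 and leaves it about the same in 20: this step belongs to the 20 with about the same barrier; in SMD acetonitrile raises this step's barrier.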